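In the substrate of `C1(CCCC1)Oc1c(OC)ccc(C2(CCC(CC2)=O)[C:8]#[CH:7])c1.c1cc([N:3]=[N+:1]=[N-:9])ccc1OC>>C1(CCCC1)Oc1c(OC)ccc(c1)C1([c:8]2[n:9][n:1][n:3]([cH:7]2)-c2ccc(cc2)OC)CCC(=O)CC1`, the alkyne carbon C8 is bonded to a quaternary carbon of a cyclohexanone ring, and that same ring carbon bears an aryl ring with methoxy and cyclopentyloxy groups; the alkyne carbon C7 bears hydrogen. In the anisyl azide, N3 carries the methoxy-substituted aryl ring, N1 is the central nitrogen with its formal positive charge, and N9 is the terminal nitrogen with its formal negative charge. The reaction is a cycloaddition of an azide to a terminal alkyne that gives the 1,4-triazole. The new bonds are C7-N3 and C8-N9, and the drawn structures mark no bond as breaking. The product holds a five-membered ring with three nitrogen atoms. In that ring C7 stands between N3 and C8. Energies and geometries were obtained with OrbMol v2 (a neural network potential). The potential approximates ωB97M-V with def2-TZVPD. A small network trained on similar steps at the potential's target DFT level corrected geometries and energies alike.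

How long are C7-N3 and C8-N9 in the transition state? The optimised structure has lengths of 2.14 Å for C7-N3 and 2.13 Å for C8-N9 at the saddle point. Set beside these stand C7-N3 measuring 1.35 Å at the product end of the path and C8-N9 measuring 1.36 Å at the product end of the path. What do the bond orders add? Here bond orders (Wiberg) and charges were computed with GFN2-xTB. The new bonds have a C7-N3 bond order of 0.26 at the saddle and a C8-N9 bond order of 0.28. The alkyne and azide bonds carry a C7-C8 bond order of 2.56, an N3-N1 bond order of 1.43 and an N1-N9 bond order of 2.07. Which partner gives electrons? The substrate has given up electron density at the saddle point, and the anisyl azide has taken up electron density at the transition state.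

As to the energetics, barriers count from the separated molecules, in gas-phase electronic energy. What is the barrier? The calculation returns a barrier that comes to 22.6 kcal/mol. Where does the step finish? It comes out with a reaction energy of -69.7 kcal/mol between the separated, relaxed molecules of the two sides. The path was traced from one starting conformer.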